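`COC(C)(C)[C:9]#[CH:5].C[BH:3]C>>COC(C)(C)/[CH:9]=[CH:5]/[B:3](C)C`

`CC(C)(Br)[C:9]#[CH:5].C[BH:3]C>>CC(C)(Br)/[CH:9]=[CH:5]/[B:3](C)C`

One class holds both reactions shown: taken from left to right as drawn, either one is a hydroboration of an alkyne by a free monomeric borane, boron and hydrogen adding to one side over four centres.

A single group separates the two structures: the methoxy member has a methoxy group where the bromo member has a bromine atom. The left-hand side of each reaction holds two molecules. One is a terminal alkyne, in which C5 carries a hydrogen atom and C9 is bonded to a saturated carbon bearing two methyl groups and the changed group. The other is dimethylborane, in which B3 carries two methyl groups and H3. The right-hand side holds a single molecule, an alkene with boron on one end of its double bond. In both members two bonds form and one breaks: C5-B3 is a new bond, C9-H3 is a new bond, and B3-H3 is lost. C5-C9 is drawn as a triple bond on the left-hand side and as a double bond on the right-hand side. The changed group sits on no atom whose bonds change. On each side its carbon is bonded to C9, which places the group next to a reacting atom's neighbour and further off from C5 and B3.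

Lower means more negative or less positive, and a lower member is named only where the two differ by more than 1.0 kcal/mol; the structures of reactants and products were optimised once, in the gas phase, and both media use them; a reaction energy is, for both members, the difference between the separate, relaxed molecules of the two sides, left-hand side subtracted from right-hand side; the four reaction energies are electronic energies, computed at B3LYP-D3(BJ)/def2-SVP. The reaction energies in the gas phase are -55.2 kcal/mol (the methoxy member) and -56.8 kcal/mol (the bromo member); the bromo member's reaction energy is the lower of the two, by 1.6 kcal/mol. Taken in a conductor-like polarizable continuum model of acetonitrile, the reaction energy is -53.3 kcal/mol in the methoxy member's case and -55.1 kcal/mol in the bromo member's, so that the bromo member lies 1.8 kcal/mol lower. On paper, the bromo member's reaction forwards and the methoxy member's backwards add up to an exchange, whose energy is the bromo member's reaction energy less the methoxy member's. The methoxy member's reaction energy shifts by +1.9 kcal/mol between the gas phase and the conductor-like model of acetonitrile; the bromo member's shifts by +1.7 kcal/mol; the difference reads -1.6 kcal/mol in the gas phase and -1.8 kcal/mol in the conductor-like model of acetonitrile and so changes by 0.2 kcal/mol. Within the class (90 counted pairs from 68 reactions), 0.3 kcal/mol is the median size of a difference's change, 2.0 kcal/mol that of a reaction energy's shift; in eight pairs out of ten the change is 0.6 kcal/mol or less; a lower member is named in the gas phase in 57 pairs; in the conductor-like model of acetonitrile that member stays lower in 54, gives way in none, and the call is too close in 3; the pairs counted for the class include this pair. If a further pair from the class is to be judged, no correction is applied: the difference in the gas phase is taken over in the conductor-like model of acetonitrile, and eight times out of ten that misses by 0.6 kcal/mol or less; the lower member stays the lower in 54 of 57 pairs that can be ranked; one reaction energy alone shifts by 2.0 kcal/mol in the median, at least double the 0.3 kcal/mol of a difference; agreement between the two settings is counted; the accuracy of the continuum model is a separate matter. The rule, applied to this pair, misses by 0.2 kcal/mol, within the 0.6 kcal/mol allowed; the bromo member stays the lower member, in the gas phase and in the conductor-like model of acetonitrile.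

How often such an estimate holds was counted on some computed cases of the class; for further cases it may hold less often.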